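In `N[C:9](O)=[CH2:7].O=[CH:3]O>>N[CH:9](O)[CH2:7][C:3](=O)O`, the bonds to be made and broken run among C9, C7, C3 and H3. Sorted by what happens to the bonds, this step stands with steps that start from two molecules, from a public data set, recomputed alike, in which likewise a carbon-carbon bond forms, a carbon-hydrogen bond forms, a carbon-hydrogen bond breaks and a carbon-carbon double bond becomes a single bond. Of a structure only the changing bonds, and which of them have an atom in common, decide on membership; 10 non-hydrogen atoms is the largest member's size. The alkene `[CH2:7]=[C:9](N)O` has two carbons: C7 is its methylene end, carrying two hydrogens, and C9 carries an amino group and a hydroxyl group. Its partner `O=[CH:3]O` is formic acid, whose single carbon C3 carries a carbonyl oxygen, a hydroxyl group and the reacting hydrogen H3. Two bonds form: C7-C3 joins the methylene end of the alkene to the carbon of the acid, and C9-H3 places the hydrogen of the acid on the carbon that bears the amino group. C3-H3 breaks in the same step, and C9-C7 drops to a single bond. At the saddle point the reacting atoms C9, C7, C3 and H3 form a ring of four atoms. The two molecules end as one, the three-carbon chain `N[CH:9](O)[CH2:7][C:3](=O)O`: C9 now bears the amino group, the hydroxyl group, the former H3 and C7; C7 is a methylene link to C3; and C3 now bears C7, the carbonyl oxygen and the hydroxyl group of a carboxylic acid group. Counted from the separated molecules: electronic energies, gas phase, geometries from B3LYP-D3(BJ)/def2-SVP throughout. -1.7 kcal/mol: by so much this step's barrier moves from M06-2X/def2-TZVP, 46.8 kcal/mol, to ωB97M-V/def2-TZVP, 45.1 kcal/mol. Its class, 86 steps computed alike, has a median of -0.3 kcal/mol for that change, with eight of ten from -1.8 kcal/mol to +0.8 kcal/mol: this step lies inside that span. A small median move, -0.3 kcal/mol: the allowance is what to mind; for a next step computed alike expect the barrier at ωB97M-V/def2-TZVP within 1.5 kcal/mol of its barrier at M06-2X/def2-TZVP plus the class's median: of the steps counted, eight of ten or more bear that out. If nothing is added, this step's barrier at M06-2X/def2-TZVP is 1.7 kcal/mol off the one at ωB97M-V/def2-TZVP; once the median is added the distance is 1.4 kcal/mol (the sum: 46.5 kcal/mol): within the allowance. This step is one of the 86 steps counted.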